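The pyridine ring, the acyl hydrazide chain on the ring carbon beside the ring nitrogen, and the trifluoromethyl-substituted benzoyl group at the end of that chain are the same on both sides of the step: `[Au+:2]<-1(<-[C:4]2N(C=CN2c2c(cccc2C)C)c2c(C)cccc2C)<-[C:6](C)#[C:5]1c1c(c(ncc1)C(NNC(c1cc(C(F)(F)F)ccc1)=O)=[O:8])[NH2:1]>>[Au:2](<-[C:4]1N(c2c(C)cccc2C)C=CN1c1c(cccc1C)C)[C:5]1=[C:6]([NH2+:1]c2c1ccnc2C(NNC(c1cc(ccc1)C(F)(F)F)=O)=[O:8])C`. A neural network potential named OrbMol v2 produced both geometries and energies. In the starting complex Au2 holds a dixylyl imidazolylidene carbene, and the same gold atom holds the alkyne C5 and C6 side-on. C6 bears a methyl group, C5 bears the pyridine ring, and the neighbouring ring carbon bears the amino nitrogen N1 with H1a and H1b. The step is the closure of a five-membered ring by a neighbouring heteroatom on a gold-bound alkyne. In the drawing C6-N1 forms while Au2-C6 breaks. This is one step of the cycle, from a complex taken as already formed. The whole is a cation with one charge, computed without a counterion. In the drawn end, the new ring holds N1, C6, C5 and the pyridine carbons bearing N1 and C5; C6 keeps its methyl group, N1 keeps H1a and H1b, and gold sits on C5 beside the carbene.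

The drawing leaves the path itself open. How far has the new link formed at the transition state, and how far has gold let go of C6? C6-N1 goes from 2.19 Å in the transition state to 1.51 Å in the product form. At the transition state Au2-C6 measures 2.67 Å; it is 2.25 Å in the reactant form and 3.04 Å in the product form. C5-C6 reads 1.26 Å at the saddle, against 1.23 Å in the reactant form and 1.34 Å in the product form. What happens to gold at C5 and at the carbene carbon? In the reactant form Au2-C5 is 2.26 Å, at the saddle point 2.10 Å, in the product form 2.04 Å. Au2-C4 is 2.02 Å in the reactant form, 2.02 Å at the saddle point and 2.04 Å in the product form. The angle Au2-C5-C6 moves from 74° through 102° in the transition state to 127°. The angle C4-Au2-C5 moves from 159° at the transition state to 157° in the product form. Which hydrogen on N1 stands beside the carbonyl oxygen O8 of the chain at each point? The distance H1a···O8 reads 2.0 Å at the saddle, against 1.9 Å in the reactant form and 2.6 Å in the product form. The contact H1b···O8 moves from 3.6 Å in the reactant form to 3.0 Å at the saddle point and to 2.2 Å in the product form.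

What does the step cost? OrbMol v2 approximates ωB97M-V/def2-TZVPD; a small network taught at this level on similar steps corrected the electronic energies. The electronic energies hold no zero-point energy. The scale is gas-phase electronic energy, from the first minimum. The path runs through a saddle point 24.2 kcal/mol above the start. The path started from a single initial conformer. The second minimum sits 2.1 kcal/mol above the first.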